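`COC(=O)[N-:7][N+:2](C)=[CH2:3].CO/[CH:8]=[CH:5]/C`

The bonds that have to be made are C3-C8 and N7-C5, in the reaction `COC(=O)[N-:7][N+:2](C)=[CH2:3].CO/[CH:8]=[CH:5]/C>>COC(=O)[N:7]1[N:2](C)[CH2:3][C@H:8](OC)[C@H:5]1C`. C3-N2 drops to a single bond, and C8-C5 drops to a single bond. In the dipole, C3 is the methylene end, N2 bears a methyl group and the formal positive charge, and N7 bears the ester group and the formal negative charge. In the alkene, C8 bears the methoxy group and C5 a methyl group. The product is a five-membered ring of three carbons and two nitrogens. As drawn, from left to right, this step is a 1,3-dipolar cycloaddition of an azomethine imine to an alkene. The transition state between these ends has the exo shape. Endo and exo go by the alkene's methyl group here, and not by its ether group.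

How high does that saddle point stand? And which number is meant by its barrier, once the same structure can be counted in different kinds of energy and at different levels of theory? Unless something else is named, barriers are counted from the separated molecules and given in electronic energy, in the gas phase, at ωB97M-V/def2-TZVP//B3LYP-D3(BJ)/def2-SVP. The calculation finds a barrier of 9.4 kcal/mol above the separated molecules, in electronic energy at ωB97M-V/def2-TZVP//B3LYP-D3(BJ)/def2-SVP in the gas phase.

The first correction brings a barrier of 10.2 kcal/mol above the separated molecules, in electronic energy with zero-point energy at ωB97M-V/def2-TZVP//B3LYP-D3(BJ)/def2-SVP in the gas phase. Next stands a barrier of 9.8 kcal/mol above the separated molecules, in enthalpy at ωB97M-V/def2-TZVP//B3LYP-D3(BJ)/def2-SVP in the gas phase. For the free energy the saddle point comes out with a barrier of 23.3 kcal/mol above the separated molecules, in free energy (harmonic, 1 atm) at ωB97M-V/def2-TZVP//B3LYP-D3(BJ)/def2-SVP in the gas phase. The treatment of low modes after Grimme gives each vibration an entropy between that of a harmonic oscillator and that of a free rotor, the softer the vibration, the closer to the rotor, and it leaves zero-point energy and enthalpy harmonic. With that treatment the saddle point comes out with a barrier of 23.7 kcal/mol above the separated molecules, in free energy (low modes after Grimme, 1 atm) at ωB97M-V/def2-TZVP//B3LYP-D3(BJ)/def2-SVP in the gas phase. A last choice is the standard state, and with it the harmonic treatment gives a barrier of 21.4 kcal/mol above the separated molecules, in free energy (harmonic, 1 M) at ωB97M-V/def2-TZVP//B3LYP-D3(BJ)/def2-SVP in the gas phase and the treatment after Grimme gives a barrier of 21.8 kcal/mol above the separated molecules, in free energy (low modes after Grimme, 1 M) at ωB97M-V/def2-TZVP//B3LYP-D3(BJ)/def2-SVP in the gas phase.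

What of the level of theory? Keeping the structures of the saddle point and of the minima on both sides as B3LYP-D3(BJ)/def2-SVP gave them, the barrier in electronic energy above the separated molecules in the gas phase is 3.3 kcal/mol at B3LYP-D3(BJ)/def2-SVP, 13.2 kcal/mol at B3LYP/6-31G(d), 8.4 kcal/mol at B3LYP-D3(BJ)/def2-TZVP, 6.7 kcal/mol at M06-2X/6-31G(d) and 9.4 kcal/mol at ωB97M-V/def2-TZVP. In the first comparison, set against B3LYP-D3(BJ)/def2-SVP, B3LYP/6-31G(d)//B3LYP-D3(BJ)/def2-SVP raises the barrier, counted from the separated molecules, by 9.9 kcal/mol; both barriers are in electronic energy in the gas phase. In the second, set against B3LYP-D3(BJ)/def2-SVP, B3LYP-D3(BJ)/def2-TZVP//B3LYP-D3(BJ)/def2-SVP raises the barrier, counted from the separated molecules, by 5.1 kcal/mol; both barriers are in electronic energy in the gas phase. In the third, set against B3LYP-D3(BJ)/def2-SVP, M06-2X/6-31G(d)//B3LYP-D3(BJ)/def2-SVP raises the barrier, counted from the separated molecules, by 3.4 kcal/mol; both barriers are in electronic energy in the gas phase.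

The path shows a reaction energy of -39.7 kcal/mol between the minima at the two ends of the path, in electronic energy at B3LYP-D3(BJ)/def2-SVP in the gas phase. The step has a reaction energy of -44.6 kcal/mol between the minima at the two ends of the path, in electronic energy at ωB97M-V/def2-TZVP//B3LYP-D3(BJ)/def2-SVP in the gas phase.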